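I start with what is drawn. The reactant is `[H]/N=[C:1](/N)[CH2:9][O:4][NH2:2]`. C1 is the amidine carbon: it carries an imine nitrogen, an amino group and the methylene carbon C9. C9 is bonded to O4, and O4 to N2, an amino nitrogen that holds H2. So the chain runs C1, C9, O4, N2, H2.

Now the products. One is `[H]/[N:2]=[O+:4]/[CH2-:9]`, which keeps C9, O4 and N2, with a formal positive charge on O4 and a formal negative charge on C9. The other is `[H]/N=[CH:1]/N`, where C1 has the former H2 in place of C9.

I commit to the bond list. C9-C1 breaks. N2-H2 breaks. C1-H2 forms. One molecule goes in, two come out.

How does H2 reach C1? The chain has to curl round. At the saddle point the reacting atoms form a ring of five atoms: C1, C9, O4, N2, H2. I take that and move on.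

The saddle point and the minima on both sides were optimised at B3LYP-D3(BJ)/def2-SVP. Every other level is a single point on those geometries.

Now the questions. How high is the barrier at the geometry's own level? How much does the number move when the level changes? And what does the reaction energy do alongside?

I need a convention for the energies: what follows is electronic energy at B3LYP-D3(BJ)/def2-SVP in the gas phase wherever nothing else is named, with each barrier counted from the minimum at the reactant end of the path.

For the geometry's own level the calculation gives a 71.0 kcal/mol barrier in electronic energy above the minimum at the reactant end of the path at B3LYP-D3(BJ)/def2-SVP in the gas phase. Beside it stands a reaction energy in electronic energy between the minima at the two ends of the path at B3LYP-D3(BJ)/def2-SVP in the gas phase that comes to 53.1 kcal/mol.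

Next I go to the closest relative by name. There I meet a 71.5 kcal/mol barrier in electronic energy above the minimum at the reactant end of the path at B3LYP/def2-SVP//B3LYP-D3(BJ)/def2-SVP in the gas phase. Between these two, at B3LYP-D3(BJ)/def2-SVP, in electronic energy, the D3(BJ) dispersion term moves the barrier, counted from the minimum at the reactant end of the path, by 0.6 kcal/mol, which counts as about the same.

Then I turn to the next level by name. The single points yield a 79.5 kcal/mol barrier in electronic energy above the minimum at the reactant end of the path at M06-2X/def2-TZVP//B3LYP-D3(BJ)/def2-SVP in the gas phase. Against the home level, going from B3LYP-D3(BJ)/def2-SVP to M06-2X/def2-TZVP//B3LYP-D3(BJ)/def2-SVP, in electronic energy in the gas phase, raises the barrier, counted from the minimum at the reactant end of the path, by 8.5 kcal/mol. With this barrier comes a reaction energy in electronic energy between the minima at the two ends of the path at M06-2X/def2-TZVP//B3LYP-D3(BJ)/def2-SVP in the gas phase that comes to 61.4 kcal/mol.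

One level remains. Here I find a 78.7 kcal/mol barrier in electronic energy above the minimum at the reactant end of the path at ωB97M-V/def2-TZVP//B3LYP-D3(BJ)/def2-SVP in the gas phase. Its companion is a reaction energy in electronic energy between the minima at the two ends of the path at ωB97M-V/def2-TZVP//B3LYP-D3(BJ)/def2-SVP in the gas phase that comes to 61.1 kcal/mol. For the shift, going from B3LYP-D3(BJ)/def2-SVP to ωB97M-V/def2-TZVP//B3LYP-D3(BJ)/def2-SVP, in electronic energy in the gas phase, raises the barrier, counted from the minimum at the reactant end of the path, by 7.7 kcal/mol.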